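`FC(F)[C:9]#[N+:8][S-:4].FC(F)(F)[C:3]#[CH:7]`

How far does the barrier of this step differ from one level of theory to another?

A good question, and we can take it slowly, beginning with the molecules as drawn. In one molecule, C9 carries a difluoromethyl group and is joined to N8, which bears a formal positive charge. N8 is in turn joined to S4, which bears a formal negative charge. In the other molecule, C3 carries a trifluoromethyl group, and C7, at the far end of the triple bond, carries a hydrogen. The whole step, as drawn, is `FC(F)[C:9]#[N+:8][S-:4].FC(F)(F)[C:3]#[CH:7]>>FC(F)[c:9]1[n:8][s:4][cH:7][c:3]1C(F)(F)F`.

As drawn, from left to right, this step is a 1,3-dipolar cycloaddition of a nitrile sulfide to an alkyne.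

Now match up the ends. C9 and S4 stand at the two ends of the chain of three atoms, and C3 and C7 are the two carbons of the triple bond. Two bonds form in the drawing: C9-C3 and S4-C7. The product is a five-membered ring that holds sulfur, nitrogen and three carbons, with the two fluorinated groups on neighbouring ring carbons.

Now to the calculation. The saddle point and the minima on both sides were optimised once, at B3LYP-D3(BJ)/def2-SVP. Those same structures then served for single points at M06-2X/def2-TZVP and at ωB97X-D/def2-TZVP. That leaves several open questions. What does each of the other levels do to the barrier? How high is the barrier at each level? What is the reaction energy at each? And what becomes of the barrier when the count starts from the complex of the two partners?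

Unless something else is named, an energy here is an electronic energy at B3LYP-D3(BJ)/def2-SVP in the gas phase, and a barrier is counted from the separated molecules.

We begin with the shifts, one level at a time. Going from B3LYP-D3(BJ)/def2-SVP to M06-2X/def2-TZVP//B3LYP-D3(BJ)/def2-SVP, in electronic energy in the gas phase, raises the barrier, counted from the separated molecules, by 5.3 kcal/mol. Now the remaining single-point level. Going from B3LYP-D3(BJ)/def2-SVP to ωB97X-D/def2-TZVP//B3LYP-D3(BJ)/def2-SVP, in electronic energy in the gas phase, raises the barrier, counted from the separated molecules, by 6.6 kcal/mol.

With the shifts in hand, we can turn to the barriers themselves, starting from the level of the geometry. Keeping the structures of the saddle point and of the minima on both sides as B3LYP-D3(BJ)/def2-SVP gave them, the barrier in electronic energy above the separated molecules in the gas phase is 1.2 kcal/mol at B3LYP-D3(BJ)/def2-SVP, 6.5 kcal/mol at M06-2X/def2-TZVP and 7.8 kcal/mol at ωB97X-D/def2-TZVP.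

Now the far end of the path, the product against the starting molecules. The calculation arrives at a reaction energy of -93.6 kcal/mol in electronic energy between the separate, relaxed molecules of the two sides at B3LYP-D3(BJ)/def2-SVP in the gas phase. The two sets of single points give a reaction energy of -94.5 kcal/mol in electronic energy between the separate, relaxed molecules of the two sides at M06-2X/def2-TZVP//B3LYP-D3(BJ)/def2-SVP in the gas phase and a reaction energy of -97.4 kcal/mol in electronic energy between the separate, relaxed molecules of the two sides at ωB97X-D/def2-TZVP//B3LYP-D3(BJ)/def2-SVP in the gas phase.

One question remains: where the count of the barrier starts. Between the separated molecules and the saddle point stands the complex of the two partners. For this step the optimised structures yield a barrier of 8.3 kcal/mol in electronic energy above the complex of the two partners at B3LYP-D3(BJ)/def2-SVP in the gas phase. Counted from the complex of the two partners the barrier in electronic energy at B3LYP-D3(BJ)/def2-SVP in the gas phase is 7.1 kcal/mol higher than counted from the separated molecules. The depth of the complex is no sharp number here: in a double-zeta basis close partners borrow each other's basis functions, and that lowers both the complex and the transition state by a few kcal/mol against the separated molecules.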